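`CCOC(=O)C[C:7](CC(=O)OCC)=[O+:4][O-:9]`

Which bonds have to be made and broken here: C7-O9, and what of C7-O4? Read them off the reaction as drawn: `CCOC(=O)C[C:7](CC(=O)OCC)=[O+:4][O-:9]>>CCOC(=O)C[C:7]1(CC(=O)OCC)[O:4][O:9]1`. As drawn, from left to right, this step is a closure of a carbonyl oxide to a dioxirane.

You have one molecule on each side, with the same atoms. What is the left-hand one? An open chain built round C7, which is joined to O4 by a double bond; O9 is the terminal oxygen beyond O4. O4 bears a formal positive charge and O9 a formal negative charge, which leaves the molecule neutral overall. What sits at C7 besides? Two identical arms, each a methylene group carrying an ethyl ester. And the right-hand molecule? It holds a ring of three atoms, one carbon and two oxygens, and it shows no formal charge at all. Which bond is new there? C7-O9 forms, joining the carbon to the oxygen that bore the negative charge on the left. Which bond is gone? As drawn, no bond breaks outright: C7-O4 drops to a single bond. What does that do to C7? You count one oxygen on it on the left and two on the right, and on the right all its bonds are single.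

Everything here is at B3LYP-D3(BJ)/def2-SVP in the gas phase, the geometries and harmonic frequencies too; in this class one molecule becomes another; each reaction energy is the difference between the reactant and the product, each at its lowest located minimum: what the product side has, less what the reactant side has; free energies are for ideal gases at 298.15 K, each species at 1 atm; the entropy term of a correction is minus that temperature times the change of entropy, so a loss of entropy gives it a plus sign. In electronic energy the reaction energy is -17.9 kcal/mol, in free energy -18.4 kcal/mol: this step's correction comes to -0.5 kcal/mol. The number of molecules stays the same, so translation and nearly all rotation carry over: the entropy term alone comes to -0.5 kcal/mol. Over 17,607 computed steps of every class in which one molecule becomes another (up to 26 non-hydrogen atoms), the corrections have +0.1 kcal/mol as their median, and four in five of them lie from -1.6 kcal/mol to +3.1 kcal/mol; where no class is known, the rule by the count of molecules adds nothing to the electronic reaction energy; keep a margin of 3.0 kcal/mol. For the 32 steps counted in this class alone the correction has a median of +1.1 kcal/mol and spans +0.3 kcal/mol to +1.6 kcal/mol in four cases of five; this step lies under that range. For a further step of the class: add 1.1 kcal/mol to its electronic reaction energy to obtain the one in free energy; margin 0.8 kcal/mol, that range's farthest reach from its median, which covers at least four in five of the counted steps; what the margin covers is the correction's spread, not the error of a reaction energy; a class whose margin is over half of its median (0.8 kcal/mol on 1.1 kcal/mol) settles the correction's sign in four cases of five and leaves its size between +0.3 kcal/mol and +1.6 kcal/mol: the sign carries over, the amount does not. Worked on this step, the rule by the count of molecules keeps -17.9 kcal/mol; the calculation has -18.4 kcal/mol; the two lie 0.5 kcal/mol apart, inside the count's margin of 3.0 kcal/mol. The class's rule, worked likewise: -17.9 kcal/mol plus 1.1 kcal/mol gives -16.8 kcal/mol, and that lies 1.6 kcal/mol from the computed -18.4 kcal/mol, outside the class's margin of 0.8 kcal/mol; here the rule by the count of molecules comes nearer.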